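`Cl[c:4]1o[cH:1][cH:9][cH:6]1.NC(=O)[CH:2]=[CH2:3]`

When the group on C4 changes, which other quantity changes along with the barrier?

Start with the ring of atoms in which the bonds change; all five members share it. Take the chloro member as the example: `Cl[c:4]1o[cH:1][cH:9][cH:6]1.NC(=O)[CH:2]=[CH2:3]>>NC(=O)[C@@H:2]1[C@:4]2(Cl)O[C@@H:1]([CH:9]=[CH:6]2)[CH2:3]1`. The reacting atoms form a ring of six atoms: C4, C6, C9 and C1 from `Cl[c:4]1[cH:6][cH:9][cH:1]o1`, C2 and C3 from `[CH2:3]=[CH:2]C(N)=O`. Two bonds form in this ring. The new bond C4-C2 joins the carbon that bears the varied group to the carbon that bears the amide group. The new bond C1-C3 joins the ring carbon that bears a hydrogen to the methylene end of the other molecule. The double bonds shift as well. C6-C9 rises to a double bond. C4-C6 drops to a single bond, C9-C1 drops to a single bond, and C2-C3 drops to a single bond too. Count them among the reacting atoms: three carbon-carbon double bonds go in and one comes out, and the two new single bonds stand in place of the two that are missing.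

Now read the product, `NC(=O)[C@H:2]1[CH2:3][C@@H:1]2[CH:9]=[CH:6][C@@:4]1(Cl)O2`. C4 has four single bonds, to the ring oxygen, C6, C2 and the chlorine. C1 has four single bonds as well, to the ring oxygen, C9, C3 and a hydrogen. The ring oxygen stays bonded to both of them and bridges them.

What differs from member to member? The group on C4 and nothing else; the molecule with the amide group is the same throughout. The varied group sits directly on one end of the new bond C4-C2. From C1, the end of the other new bond, C4 lies two bonds away through the ring oxygen. The chloro member puts a single chlorine atom on C4, in `Cl[c:4]1[cH:6][cH:9][cH:1]o1`. The methoxy member, `CO[c:4]1[cH:6][cH:9][cH:1]o1`, and the methylthio member, `CS[c:4]1[cH:6][cH:9][cH:1]o1`, bind through oxygen and through sulfur, and each of those atoms carries one methyl group. These two have the same shape of group as drawn. The ethyl member, `CC[c:4]1[cH:6][cH:9][cH:1]o1`, binds through a carbon. The acetamido member, `CC(=O)N[c:4]1[cH:6][cH:9][cH:1]o1`, binds through a nitrogen that also bears a hydrogen and an acetyl group. Each of the five reaches C4 through a different element.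

How high is the barrier for each member? We need energies now, and one convention goes with them: energies are given in electronic energy at ωB97M-V/def2-TZVP//B3LYP-D3(BJ)/def2-SVP in the gas phase, unless something else is named, and a barrier is counted from the separated molecules. The members are compared by their exo transition states, and the endo ones are left out. The lowest barrier in electronic energy above the separated molecules at ωB97M-V/def2-TZVP//B3LYP-D3(BJ)/def2-SVP in the gas phase in the series is 12.3 kcal/mol, for the acetamido member. Set the chloro member beside the methoxy member. The barrier in electronic energy above the separated molecules at ωB97M-V/def2-TZVP//B3LYP-D3(BJ)/def2-SVP in the gas phase for the chloro member, 19.4 kcal/mol, is higher than that for the methoxy member, 15.8 kcal/mol. Now set the methylthio member beside the ethyl member. The barrier in electronic energy above the separated molecules at ωB97M-V/def2-TZVP//B3LYP-D3(BJ)/def2-SVP in the gas phase for the methylthio member, 18.4 kcal/mol, and that for the ethyl member, 18.0 kcal/mol, are about the same. Across all five, the calculation arrives at a range of 7.1 kcal/mol between the lowest and the highest value of the barrier in electronic energy above the separated molecules at ωB97M-V/def2-TZVP//B3LYP-D3(BJ)/def2-SVP in the gas phase in the series.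

From here we take one quantity at a time: distances at the transition state, a charge, and the reaction energy. One convention comes in for the charge: the bond orders are of Wiberg's kind, in the IAO basis and the charges are IAO charges, at B3LYP-D3(BJ)/def2-SVP.

Which of the two new bonds has come further at the transition state? At the transition state of the chloro member, C1-C3 is further along than C4-C2, and C1-C3 is further along than C4-C2 at the transition state of the acetamido member. How far has the step as a whole come? The transition state of the methoxy member is early, and the transition state of the acetamido member is early. For the others, the transition state of the chloro member is central, the transition state of the methylthio member is central and the transition state of the ethyl member is central.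

Now the distances of the two new bonds, in turn. In rising order of the length of C1-C3 at the transition state: the acetamido member, 1.86 Å, and the methylthio member, 1.87 Å, and the methoxy member, 1.88 Å, about the same; the ethyl member, 1.92 Å; the chloro member, 1.99 Å. The varied group stands on C4. The distance to ask about now is C4-C2. Read the coming line slowly, and put each member's barrier from above beside its place in it. In rising order of the length of C4-C2 at the transition state: the chloro member, 2.33 Å; the ethyl member, 2.41 Å; the methylthio member, 2.55 Å; the methoxy member, 2.60 Å, and the acetamido member, 2.62 Å, about the same. Does the barrier go along with the C4-C2 distance at the transition state? Among the five members, in every pair that differs in both, the lower barrier in electronic energy above the separated molecules at ωB97M-V/def2-TZVP//B3LYP-D3(BJ)/def2-SVP in the gas phase goes with the longer C4-C2 distance at the transition state; in one further pair the barrier differs though that distance does not.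

The charge on C4 comes next. In rising order of the charge on C4 at the transition state: the methylthio member, 0.09 e; the chloro member, 0.16 e; the ethyl member, 0.23 e; the acetamido member, 0.33 e; the methoxy member, 0.42 e. C4 is bonding to C2, and at C2 the calculation has C2 with a charge of -0.30 e at the transition state of the methoxy member beside C2 with a charge of -0.23 e at the transition state of the chloro member. Does the barrier go along with the charge on C4? Among the five members, in seven of the eight pairs that differ in both, the lower barrier in electronic energy above the separated molecules at ωB97M-V/def2-TZVP//B3LYP-D3(BJ)/def2-SVP in the gas phase goes with the more positive charge on C4 at the transition state, in the other one with the less positive.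

Now the reaction energies. This quantity compares the separate molecules with the bridged product, and the transition state plays no part in it. In rising order of the reaction energy in electronic energy between the separate, relaxed molecules of the two sides at ωB97M-V/def2-TZVP//B3LYP-D3(BJ)/def2-SVP in the gas phase: the acetamido member, -19.7 kcal/mol, and the methoxy member, -19.4 kcal/mol, and the chloro member, -18.8 kcal/mol, about the same; the ethyl member, -16.9 kcal/mol, and the methylthio member, -16.5 kcal/mol, about the same. Does the barrier go along with the reaction energy? Among the five members, in four of the five pairs that differ in both, the lower barrier in electronic energy above the separated molecules at ωB97M-V/def2-TZVP//B3LYP-D3(BJ)/def2-SVP in the gas phase goes with the lower reaction energy between the separate, relaxed molecules of the two sides, in the other one with the higher; in three further pairs the barrier differs though the reaction energy does not.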